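Which of these four alkynes reaches its pyrazole over the lowest barrier, and what else changes along with that barrier?

That is a good question, and we can begin with the drawings alone. Here is the methoxy member as a reaction: `CC[C:3]#[N+:8][N-:4]c1ccccc1.CO[C:6]#[CH:7]>>CC[c:3]1[n:8][n:4](-c2ccccc2)[c:6](OC)[cH:7]1`. The partner shared by all four members is `CC[C:3]#[N+:8][N-:4]c1ccccc1`. Its C3 carries an ethyl group, its N4 carries a phenyl ring, and N8 stands between these two atoms. The alkyne in this member is `[CH:7]#[C:6]OC`. Its C7 carries a hydrogen, and its C6 carries the methoxy group. When the two molecules meet, C3-C7 forms and N4-C6 forms. The product is `CCc1cc(OC)n(-c2ccccc2)n1`, with a five-membered ring of three carbons and two nitrogens.

Now look at what differs from member to member. The one change is the group on C6. That carbon takes one of the two new bonds, and the varied group stands right on it. Compare `[CH:7]#[C:6]C` for the methyl member, `[CH:7]#[C:6]CO` for the hydroxymethyl member and `[CH:7]#[C:6]SC` for the methylthio member. The atom bound to C6 sorts them into two pairs. In the methoxy and methylthio members that atom is oxygen or sulfur. In the methyl and hydroxymethyl members it is a carbon, and the hydroxymethyl group keeps its oxygen one carbon away from C6.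

What would one guess from these drawings alone? The forecaster reasoned that a lone pair on the atom next to C6 would polarize the triple bond and would raise the filled orbital of the alkyne. It thought that the methylthio group would give the lowest barrier because it was the softer donor, and that the methoxy group would come close behind. The forecaster argued that the two groups bound through carbon would lack this help. It judged that the hydroxymethyl group would sit a little below the methyl group because its carbon-oxygen bond would withdraw electrons weakly. The methyl member was thought to have the highest barrier of the four.

Now we can put numbers on this, and first we should agree on how they are counted. What follows is electronic energy at ωB97M-V/def2-TZVP on geometries from B3LYP-D3(BJ)/def2-SVP in the gas phase, with each barrier counted from the separated molecules, wherever nothing else is named.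

On to the four barriers. The blind forecast that the barriers would rise in the order the methylthio member, the methoxy member, the hydroxymethyl member and the methyl member does not hold: in rising order of the barrier in electronic energy above the separated molecules at ωB97M-V/def2-TZVP//B3LYP-D3(BJ)/def2-SVP in the gas phase: the hydroxymethyl member, 2.0 kcal/mol; the methylthio member, 5.4 kcal/mol; the methoxy member, 7.0 kcal/mol, and the methyl member, 7.4 kcal/mol, about the same. Across the series the calculation spans a range of 5.4 kcal/mol between the lowest and the highest value of the barrier in electronic energy above the separated molecules at ωB97M-V/def2-TZVP//B3LYP-D3(BJ)/def2-SVP in the gas phase in the series. A second group of barriers comes from the method that supplied the geometries, with a range of 9.0 kcal/mol between the lowest and the highest value of the barrier in electronic energy above the separated molecules at B3LYP-D3(BJ)/def2-SVP in the gas phase in the series. That group includes a barrier of -4.9 kcal/mol in electronic energy above the separated molecules at B3LYP-D3(BJ)/def2-SVP in the gas phase for the hydroxymethyl member.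

Let us ask about one other quantity at a time, beginning with the energy of the whole reaction. In rising order of the reaction energy in electronic energy between the separate, relaxed molecules of the two sides at ωB97M-V/def2-TZVP//B3LYP-D3(BJ)/def2-SVP in the gas phase: the methoxy member, -116.1 kcal/mol; the hydroxymethyl member, -110.2 kcal/mol; the methylthio member, -107.1 kcal/mol, and the methyl member, -106.8 kcal/mol, about the same. Does the reaction energy go along with the barrier here? Among the four members, in two of the four pairs that differ in both, the lower barrier in electronic energy above the separated molecules at ωB97M-V/def2-TZVP//B3LYP-D3(BJ)/def2-SVP in the gas phase goes with the lower reaction energy between the separate, relaxed molecules of the two sides, in the other two with the higher: the two do not go one way together; in one further pair the barrier differs though the reaction energy does not.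

Now we turn to the new bonds at the transition state. Bond orders are Wiberg bond orders in the IAO basis, at B3LYP-D3(BJ)/def2-SVP. The transition state is early in all four members. Let us look closely at one member. C3-C7 has covered 14% of the way to its product bond order at the transition state of the methoxy member, and N4-C6 has covered 13% of the way to its product bond order. C3-C7 and N4-C6 are about equally far along at the transition state of the methoxy member, with a synchronicity of 0.93 at the transition state of the methoxy member. Turn now to the hydroxymethyl member, where C3-C7 has covered 20% of the way to its product bond order at the transition state of the hydroxymethyl member, and N4-C6 has covered 11% of the way to its product bond order. For the two remaining alkynes the averages are the handiest view: on average the two forming bonds stand at 14% of their change in bond order at the transition state of the methyl member, and on average the two forming bonds stand at 14% of their change in bond order at the transition state of the methylthio member. The evenness of the two bonds in the other three members comes out as a synchronicity of 0.76 at the transition state of the methyl member, a synchronicity of 0.70 at the transition state of the hydroxymethyl member and a synchronicity of 0.71 at the transition state of the methylthio member.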